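How does the reaction `C[N:9]1[C:6](=[O:3])[C:7](=[O:8])[CH:10]=[C:4]1c1ccc(C=O)cc1>>C/[N:9]=[C:4](\c1ccc(C=O)cc1)[CH:10]=[C:7]=[O:8].[C-:6]#[O+:3]` rearrange its bonds, and what stands on each side?

N9-C6 and C6-C7 are the two bonds that break, and the drawing marks no new bond between atoms that were apart. The step drawn here, read from left to right, is a loss of carbon monoxide from a pyrrole-2,3-dione to an imidoylketene.

Start with the left side. The reactant `C[N:9]1[C:6](=[O:3])[C:7](=[O:8])[CH:10]=[C:4]1c1ccc(C=O)cc1` is built on a five-membered ring of one nitrogen and four carbons. N9 carries a methyl group and is bonded to C6 and C4. C6 holds O3 as a carbonyl oxygen and is bonded to C7, which holds O8 as a carbonyl oxygen and is bonded to C10. C10 bears one hydrogen and is double-bonded to C4, and C4 carries a benzene ring with a formyl group in the para position.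

Two molecules stand on the right side. With N9-C6 and C6-C7 gone, C6 leaves with O3 as carbon monoxide, `[C-:6]#[O+:3]`. The C6-O3 bond is double in the reactant and triple in this product, which is drawn with a negative formal charge on C6 and a positive one on O3. The rest of the ring opens into the chain `C/[N:9]=[C:4](/[CH:10]=[C:7]=[O:8])c1ccc(C=O)cc1`. In that chain, N9-C4 rises to a double bond, C10-C4 drops to a single bond, and C7-C10 rises to a double bond. C7 now has two neighbours, C10 and O8.

All energies are electronic energies in the gas phase; reaction energies are differences between the separate, relaxed molecules of the two sides; the geometries come from B3LYP-D3(BJ)/def2-SVP and stay the same at both levels. This step's reaction energy is 41.1 kcal/mol at B3LYP-D3(BJ)/def2-SVP and 31.6 kcal/mol at B3LYP-D3(BJ)/def2-TZVP: the reaction energy shifts by -9.5 kcal/mol. Within the class, over 226 counted steps, the shift has its median at -9.1 kcal/mol; -9.6 kcal/mol to -8.5 kcal/mol holds eight of ten; among those counted, this step lies inside that span. For a further step in this class, the reaction energy at B3LYP-D3(BJ)/def2-TZVP is estimated as the one at B3LYP-D3(BJ)/def2-SVP less 9.1 kcal/mol, usually to within 0.6 kcal/mol, that span's farthest reach from its median; what the margin covers is the shift's spread among the counted steps, not the error of either level. Worked on this step, 41.1 kcal/mol less 9.1 kcal/mol makes 32.0 kcal/mol; the value computed at B3LYP-D3(BJ)/def2-TZVP is 31.6 kcal/mol, 0.4 kcal/mol away, inside the margin.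

How often such an estimate holds was counted on some computed cases of the class; for further cases it may hold less often.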